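Begin with the bonds that form and break in `CC(N)[N:8]=[C:5]=O.[H][H]>>CC(N)[NH:8][CH:5]=O`, which I will call the first reaction. Here C5-Ha forms, N8-Hb forms, and Hb-Ha breaks. Now do the same for `[H]/N=[C:10](\C(N)=O)[OH:2].C=[C:3]=[NH:4]>>[H]/N=[C:10](\C(N)=O)[NH:4][C:3](=C)[OH:2]`, the second reaction. Here N4-C10 forms, C3-O2 forms, and C10-O2 breaks. Count them up and you have two bonds forming and one breaking in each reaction. One bond in each also changes its order, and you will meet it when we put the molecules around these lists.

Take the first reaction. Read `CC(N)[N:8]=[C:5]=O` from the left: a carbon carrying a methyl group and an amino group, then N8, then C5, then a terminal oxygen. C5 stands in the middle of two double bonds, one to N8 and one to the oxygen, and you can call that unit an isocyanate group. The other molecule, `[H][H]`, is the hydrogen molecule, and it consists of Hb-Ha and nothing else. Now follow its two atoms. Hb ends on N8 and Ha ends on C5. N8-C5 drops to a single bond. The oxygen stays on C5, drawn with its double bond on both sides of the arrow. What do you have at the end that was missing at the start? In `CC(N)[NH:8][CH:5]=O`, N8 carries a hydrogen, and C5 carries a hydrogen and the oxygen, which gives a formyl group on nitrogen. The methyl and amino groups stand in the drawing just where they stood.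

Now the second reaction. In `[H]/N=[C:10](\C(N)=O)[OH:2]` the carbon C10 carries three things: a hydroxyl group through O2, a doubly bonded nitrogen with its hydrogen, and an amide group. The other molecule, `C=[C:3]=[NH:4]`, is a chain of three heavy atoms: a methylene end, then C3, then N4, which carries a hydrogen. C3 stands in the middle of two double bonds, one to the methylene carbon and one to N4. Follow the hydroxyl group. It leaves C10 and ends on C3, with O2 keeping its hydrogen. N4 takes the free place on C10 and keeps its own hydrogen. N4-C3 drops to a single bond. In `[H]/N=[C:10](\C(N)=O)[NH:4][C:3](=C)[OH:2]`, N4 bridges C10 and C3. C3 now carries the hydroxyl group and still carries the methylene end through its double bond. C10 still carries the doubly bonded nitrogen and the amide group.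

Set the two drawings side by side. In each reaction a carbon in the middle of two double bonds takes on a new single bond, and the nitrogen beside it takes on a new single bond as well. The carbon-nitrogen double bond between those two atoms drops to a single bond. In each reaction, too, the two atoms that arrive at that pair were bonded to one another in the other molecule, and that bond breaks. At the transition state the reacting atoms form a ring of four atoms, in the one reaction and in the other. The drawings also part in many ways. The middle carbon carries an oxygen in the first reaction and a methylene end in the second. The other molecule is bare in the first reaction, whereas in the second it brings along an amide group and a doubly bonded nitrogen, and both stay in the product.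

Go back to the lists of bonds from the start: one or more of the bonds that form or break in the first reaction end at a hydrogen atom, in the second reaction none does; both start from two molecules and end as one; the two are paired because their electronic barriers lie within 5.0 kcal/mol, their heavy atoms within three, they share no molecule and are not of one class. Where do the bonds to hydrogen sit in the drawing? They sit on the nitrogen and the middle carbon of the isocyanate group, where Hb and Ha arrive.

Each barrier is counted from the separated molecules; all stand at ωB97M-V/def2-TZVP on geometries from B3LYP-D3(BJ)/def2-SVP in the gas phase. Zero-point and thermal terms come from a frequency calculation at B3LYP-D3(BJ)/def2-SVP, at 298.15 K. For the first reaction, in kcal/mol: 60.2 in electronic energy, 61.6 with zero-point energy, 59.9 as an enthalpy, 68.8 as a free energy (harmonic, 1 atm), 66.7 as a free energy (low modes after Grimme, 1 M). The second reaction's barrier in kcal/mol: electronic energy 59.8; with zero-point energy 60.3; enthalpy 59.5; free energy (harmonic, 1 atm) 72.2; free energy (low modes after Grimme, 1 M) 70.8. From 1 atm to 1 M both free-energy barriers fall by 1.9 kcal/mol at 298.15 K (RT ln 24.46): in each reaction two molecules become one saddle point. Apart from the standard state, the last step moves the first reaction's barrier by about -0.2 and the second's by about +0.4 kcal/mol: the low modes' treatment after Grimme. The two barriers, within 1.0 kcal/mol of each other in electronic energy, lie 4.1 kcal/mol apart in free energy (low modes after Grimme, 1 M), the second reaction's the higher. Zero-point energy changes the first reaction's barrier less the second's by +0.9, the step to enthalpy by -0.9, the step to free energy by -3.8 and the last step by -0.7 kcal/mol: -4.5 kcal/mol in all, from +0.4 kcal/mol in electronic energy to -4.1 kcal/mol in free energy (low modes after Grimme, 1 M); a plus raises the first reaction's barrier against the second's. No other step moves the gap as far as the step to free energy does; among pairs of this kind (a hydrogen at the changing bonds in one reaction alone; both from two molecules to one) chosen as this one is, computed alike, in which one step leads at all, it is that step in 42 of every 100; the parts of the step to free energy and of zero-point energy have opposite signs. From enthalpy to free energy (harmonic, 1 atm) the second reaction's barrier shifts by +12.7 and the first reaction's by +8.9 kcal/mol; 3.8 kcal/mol lies between the two steps, and the higher one is the second reaction's. The first reaction: translation +8.3, rotation +1.0, vibrations -0.4 kcal/mol: together the step of +8.9 kcal/mol from enthalpy to free energy (harmonic, 1 atm). Of the second reaction's step of +12.7 kcal/mol from enthalpy to free energy (harmonic, 1 atm), translation gives +10.7, rotation +5.3, the vibrations -3.3 kcal/mol. From the motion of whole molecules (translation and rotation) come 6.7 kcal/mol between the two steps, and 2.9 kcal/mol of that is taken back by the vibrations; in 82 of 100 pairs of this kind in which this step leads the larger of the two differences comes from the motion of whole molecules. In 67 of 100 pairs of this kind the zero-point step is the lower where a hydrogen is among the atoms whose bonds form or break; in this pair it is the other way round; here every pair of the kind is counted, whichever step leads, and only the two zero-point steps are compared.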